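On seeing `[H]/N=C\C(N)[NH:1][CH:4]=O` beside `[H]/N=C\C(N)[N:1]=[C:4]=O` and `[H][H]`, the forecaster thought of an elimination in which the hydrogen on the amide nitrogen and the hydrogen on the formyl carbon leave as one molecule. The drawn structures say what has to happen. H1 sits on N1, H4 sits on C4, and N1 and C4 are bonded to each other. N1-H1 breaks, C4-H4 breaks, and H1-H4 forms, while N1-C4 rises to a double bond. The imine end and the amino group of the chain appear unchanged on both sides of the equation. The reacting atoms N1, H1, H4 and C4 form a ring of four atoms at the transition state.

The forecaster reasoned that such a ring would force the two departing hydrogens toward each other while they remain attached to neighbouring atoms. It reasoned that the overlap available to the new bond between the hydrogens would be poor in that arrangement. The forecaster argued that both old bonds to hydrogen would have to be largely given up before the new bond and the new pi bond could pay anything back. The climb was therefore expected to lie well above that of ordinary polar reactions. On geometry, the forecaster reasoned that the bond between two hydrogens acts only at short range, so that the two atoms should stand close to bonding distance at the saddle point. The forecaster pictured C4-H4 stretched well past its resting length at that point. A product bond thought to be almost complete led the forecaster to conclude that the transition state would be late.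

The geometry comes before the energy. In the optimised reactant minimum one finds C4-H4 at 1.12 Å at the reactant end of the path and N1-H1 at 1.01 Å. At the saddle point the formyl hydrogen has moved away from its carbon, with C4-H4 at 1.51 Å at the transition state. The forecast of 1.55 Å for C4-H4 is 0.04 Å longer than the calculated value and counts as a hit. The amide hydrogen has moved as well, and the computed structure has N1-H1 at 1.38 Å. The contact between the two hydrogens is the remaining side of the ring; the calculation places H1-H4 at 1.01 Å, to be set beside H1-H4 at 0.76 Å at the product end of the path. For this distance, the blind forecast of 0.98 Å for H1-H4 at the transition state is 0.03 Å shorter than the calculated value and counts as a hit.

The energy requires a convention, stated once: barriers are counted from the minimum at the reactant end of the path; unless something else is named they are given in electronic energy, in the gas phase, at B3LYP-D3(BJ)/def2-SVP. The product minimum is reached with a 25.4 kcal/mol reaction energy in electronic energy between the minima at the two ends of the path at B3LYP-D3(BJ)/def2-SVP in the gas phase. The passage over the four-atom ring has a barrier in electronic energy above the minimum at the reactant end of the path at B3LYP-D3(BJ)/def2-SVP in the gas phase that comes to 82.4 kcal/mol. As to the height, the blind forecast of 78.0 kcal/mol for the barrier in electronic energy above the minimum at the reactant end of the path at B3LYP-D3(BJ)/def2-SVP in the gas phase lies 4.4 kcal/mol under the calculated value.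

What remains is how far each bond has come at the saddle point, and this needs a definition too: the bond orders are of Wiberg's kind, in the IAO basis and the charges are IAO charges. For the two bonds that are given up, the bond order of C4-H4 at the transition state, 0.37, and that of N1-H1, 0.34, are about the same. The optimised saddle point also carries a bond order of 0.34 for H1-H4 at the transition state and a bond order of 1.52 for N1-C4. Expressed as progress, N1-H1 stands at 62% of its change in bond order, and C4-H4 stands at 59% of its change in bond order. For the new bond, H1-H4 stands at 35% of its change in bond order. On average the three forming and breaking bonds stand at 52% of their change in bond order. Concerning the position of the saddle point on the path, the blind forecast that the transition state would be late does not hold: this is a central transition state.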